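What do the structures tell me about how this nitrile oxide and this imine react, and how high is the barrier between them?

Let us start from what sits at the reacting atoms, with the labelled drawing in view: `Br[C:1]#[N+:3][O-:5].N#CC[N:4]=[CH2:7]>>N#CC[N:4]1[C:1](Br)=[N:3][O:5][CH2:7]1`. As drawn, from left to right, this step is a 1,3-dipolar cycloaddition of a nitrile oxide to an imine.

On the left stands the nitrile oxide. Its reacting carbon, C1, carries a bromine atom and is joined to N3 by a triple bond. N3 bears a formal plus charge and its neighbour O5 a formal minus charge, so the two formal charges stand on adjacent atoms of a chain of four heavy atoms.

The imine is the second molecule. Its double bond runs between N4 and C7. C7 is a methylene end, with two hydrogens and no further group. N4 carries a methylene group, and that group carries the cyano group, so one carbon stands between the cyano group and N4.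

Now read across the arrow. The three-atom unit C1, N3, O5 has two ends, the double bond of the imine has two ends, and the drawing joins them crosswise: C1 meets N4, and O5 meets C7. Two bonds form, C1-N4 and O5-C7. C1-N3 drops from a triple to a double bond, and N4-C7 drops to a single bond.

The new bonds close a ring of five atoms in the product, which is drawn uncharged. In it, C1 bears the bromine, N4 bears the cyano-carrying methylene group, and C7 is a ring methylene between N4 and O5.

B3LYP-D3(BJ)/def2-SVP, gas phase, for energies, geometries and harmonic frequencies alike; in this class two molecules meet at the saddle point, and both barriers count from the separated molecules. Added here is the change in zero-point energy, the energy that a molecule's vibrations keep even at absolute zero. The barrier goes from 6.5 kcal/mol in electronic energy to 7.3 kcal/mol with zero-point energy: by +0.8 kcal/mol. 57 reactions counted for the class: a median correction of +0.8 kcal/mol, four in five between +0.5 kcal/mol and +1.4 kcal/mol. Adding 0.8 kcal/mol to the electronic barrier of each of these reactions gave the one with zero-point energy to within 0.6 kcal/mol in at least four cases in five: the margin to keep. Here: 7.3 kcal/mol by the sum, 7.3 kcal/mol by the calculation: 0.0 kcal/mol apart, inside the margin.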